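Student: How far could somebody get on this rearrangement from the drawn structures alone, and where does the calculation land?

On seeing `c1cc([C@H:6]([O:9][CH:2]=[CH2:8])[CH:4]=[CH2:3])co1`, the forecaster thought of a rearrangement in which six atoms, C2, C8, C3, C4, C6 and O9, act as one ring. The task itself says which bonds change. C8-C3 forms and O9-C6 breaks. The product is `c1cc(/[CH:6]=[CH:4]\[CH2:3][CH2:8][CH:2]=[O:9])co1`, an aldehyde whose new double bond stands next to the furan ring. The path in question has the chair shape.

The forecaster reasoned that the furan ring on C6 should matter for the barrier. It thought that the developing double bond at C6 would be stabilised by conjugation with that ring. It expected any partial positive or radical character on C6 to be spread into the ring as well. From this the forecaster concluded that the barrier should lie somewhat below that of the unsubstituted parent ether.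

For the geometry, the forecaster argued that cleavage of the carbon-oxygen bond should be advanced at the saddle point, and it expected that bond to be considerably stretched there. It reasoned that the ring's conjugation would pay off before the carbon-carbon bond has developed, so that this contact should still be long. The forecaster thought that the aldehyde forming at C2 would make the step clearly exothermic, and it expected this to push bond formation toward the reactant side too. Weighing an advanced cleavage against a delayed formation, the forecaster judged that the transition state as a whole should be central.

Now to the calculation, starting with the geometry. The optimised saddle point is a ring of six reacting atoms in a chair, with a single imaginary frequency of 368i cm-1. The forming bond comes out with a C8-C3 distance of 2.45 Å at the transition state, against a C8-C3 distance of 1.55 Å at the product end of the path. On that contact, the blind forecast of 2.30 Å for C8-C3 at the transition state was 0.15 Å too short, which counts as a hit. For the bond that breaks, the starting value is an O9-C6 distance of 1.43 Å at the reactant end of the path, and the saddle point has an O9-C6 distance of 1.96 Å at the transition state. The forecast of 2.02 Å for O9-C6 was 0.06 Å too long, which counts as a hit.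

Lengths say where the atoms are; how much bonding is left is a separate question. A word on definitions: charges are IAO charges and bond orders are Wiberg bond orders in the IAO basis, at B3LYP-D3(BJ)/def2-SVP. By that measure C8-C3 has made 27% of its change in bond order at the transition state, while O9-C6 has made 57% of its change in bond order. The computed average is the next thing to look at: the two forming and breaking bonds have made 42% of their change in bond order on average. Concerning the place of the saddle point along the path, the blind forecast that the transition state would be central holds: the transition state is central.

The height of the saddle point remains. The convention for energies is this: unless something else is named, an energy here is an electronic energy at ωB97M-V/def2-TZVP on geometries from B3LYP-D3(BJ)/def2-SVP in the gas phase, and a barrier is counted from the reactant at its lowest located minimum. The product side lies at a -19.3 kcal/mol reaction energy in electronic energy between the separate, relaxed molecules of the two sides at ωB97M-V/def2-TZVP//B3LYP-D3(BJ)/def2-SVP in the gas phase. The climb to the chair comes out as a barrier of 31.0 kcal/mol in electronic energy above the reactant at its lowest located minimum at ωB97M-V/def2-TZVP//B3LYP-D3(BJ)/def2-SVP in the gas phase. Set against that number, the blind forecast of 25.0 kcal/mol for the barrier in electronic energy above the reactant at its lowest located minimum at ωB97M-V/def2-TZVP//B3LYP-D3(BJ)/def2-SVP in the gas phase was 6.0 kcal/mol too low.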